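Bonds to make and break in `CS[C:4](=[S:8])[O:3][CH2:9][CH2:6]C(=O)N(C)C>>CS[C:4]([SH:8])=[O:3].CN(C)C(=O)[CH:6]=[CH2:9]`: H6-S8 forms, H6-C6 and C9-O3 break. The step drawn here, read from left to right, is a Chugaev elimination.

The left side is one molecule, `CS[C:4](=[S:8])[O:3][CH2:9][CH2:6]C(=O)N(C)C`. Its centre is C4, which carries three groups: S8 on a double bond, O3 on a single bond, and a methylsulfanyl group on a single bond. That methylsulfanyl group stands on C4 on both sides of the arrow and takes no part in the bond changes. From O3 a two-carbon chain runs outward: O3 is bonded to C9, a methylene carbon, and C9 to C6, a second methylene carbon. C6 bears H6, one further hydrogen and the dimethylamide group, attached through its carbonyl carbon. The dimethylamide group also stands unchanged on both sides. S8 and H6 are not bonded on the left: they are the two ends of the atom sequence S8, C4, O3, C9, C6, H6. At the saddle point the reacting atoms H6, S8, C4, O3, C9 and C6 form a ring of six atoms.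

The right side holds two molecules. O3-C4 rises to a double bond and C4-S8 drops to a single bond, with the former H6 now on S8, giving `CSC(=O)S`. C6-C9 rises to a double bond, giving `[CH2:9]=[CH:6]C(=O)N(C)C`, where C6 bears the dimethylamide group and one hydrogen, and C9 is a terminal methylene.

Counted from the reactant at its lowest located minimum: electronic energies, gas phase, geometries from B3LYP-D3(BJ)/def2-SVP throughout. +6.9 kcal/mol: by so much this step's barrier moves from B3LYP-D3(BJ)/def2-SVP, 37.4 kcal/mol, to ωB97M-V/def2-TZVP, 44.3 kcal/mol. Eight of ten of the 94 steps of its class computed alike show a move between +5.3 kcal/mol and +7.6 kcal/mol, with a median of +6.1 kcal/mol: this step lies inside that span. Add the class's median to a barrier at B3LYP-D3(BJ)/def2-SVP: in eight of ten or more of these steps the sum lay within 1.5 kcal/mol of the barrier at ωB97M-V/def2-TZVP; on a next step of the class allow for as much. For this step too the sum came within the allowance: 43.5 kcal/mol, 0.8 kcal/mol from its barrier at ωB97M-V/def2-TZVP; without the median added the miss is 6.9 kcal/mol; this step is one of the 94 steps counted.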